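Take the step as drawn, and look at the groups on and next to the reacting atoms: `C[N+:1](C)([CH2:5][CH3:6])[CH-:9][c:8]1ccc(Br)cc1>>[CH2:6]=[CH2:5].C[N:1](C)[CH2:9][c:8]1ccc(Br)cc1`. The step drawn here, read from left to right, is an alpha',beta elimination of a free ammonium ylide over five centres, the ylide carbon taking the beta hydrogen, giving an alkene and a tertiary amine.

What stands on the left? You have one molecule, `[CH3:6][CH2:5][N+:1](C)(C)[CH-:9][c:8]1ccc(Br)cc1`, with a formal positive charge on N1 and a formal negative charge on C9, the carbon bonded directly to it. Of the groups on N1, the ethyl group is the one to watch: C5 is bonded to N1, and C6 is its outer carbon, which carries H6. C9 bears one hydrogen as drawn, and it also bears a bromophenyl ring through C8, with the bromine para to C8.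

What stands on the right? You now have two molecules: ethene, `[CH2:6]=[CH2:5]`, built from C5 and C6, and the tertiary amine `CN(C)Cc1ccc(Br)cc1`. Neither carries a formal charge.

Which bond is new? H6-C9 forms, and C9 is now a methylene carbon carrying two hydrogens, with the former H6 as the second of them. Which bonds are gone? H6-C6 breaks, and C5-N1 is lost, which leaves N1 with three bonds to carbon. And between the two carbons of the old ethyl group? C6-C5 rises to a double bond.

Both reaction energies are taken between the separate, relaxed molecules of the two sides, the reactant side's energy being taken off the product side's; everything here is at B3LYP-D3(BJ)/def2-SVP in the gas phase, the geometries and harmonic frequencies too; throughout this class one molecule becomes two; each species counts as an ideal gas at 1 atm, 298.15 K. The electronic reaction energy of this step, -25.9 kcal/mol, becomes -40.8 kcal/mol in free energy: the correction amounts to -14.9 kcal/mol. One molecule ends as two, so vibration has turned into free motion: the entropy term alone comes to -12.2 kcal/mol; beside the entropy term stands -2.7 kcal/mol of zero-point energy and thermal enthalpy. Over 8,144 computed steps of every class in which one molecule becomes two (up to 24 non-hydrogen atoms), the correction has a median of -15.1 kcal/mol, and four in five lie between -17.1 kcal/mol and -13.3 kcal/mol; for a similar step of a class not counted here: take 15.1 kcal/mol off its electronic reaction energy; margin 2.0 kcal/mol. The margin is too narrow for some kinds of splitting, though, which take off about 18 kcal/mol. In this class by itself 34 steps are counted: a median correction of -14.8 kcal/mol, with four in five from -15.4 kcal/mol to -14.6 kcal/mol; this step lies inside that range. To estimate the reaction energy in free energy of a further step of this class, take 14.8 kcal/mol off its electronic reaction energy and allow 0.6 kcal/mol (how far that range reaches from its median); both margins are on the correction between the two kinds of energy, neither on the level's own error. For this step the coarser estimate is -41.0 kcal/mol, the computed value -40.8 kcal/mol: 0.2 kcal/mol away, inside the coarser rule's margin of 2.0 kcal/mol. The class's rule on this step: -25.9 kcal/mol less 14.8 kcal/mol gives -40.7 kcal/mol, 0.1 kcal/mol from the computed -40.8 kcal/mol, inside the class's margin of 0.6 kcal/mol; on this step the class's rule is the closer of the two.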